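Which bonds have to be made and which broken in `FC(F)(F)[C:9]1=[C:6](C(F)(F)F)[C@@:7]2(c3ccncc3)O[C@@H:1]1[CH:3]=[CH:4]2>>FC(F)(F)[C:9]#[C:6]C(F)(F)F.c1cc(-[c:7]2o[cH:1][cH:3][cH:4]2)ccn1`? Two have to break, C7-C6 and C1-C9, and no new link between two atoms is made. Everything else is a change of order: C7-C4 and C3-C1 rise to double bonds, C4-C3 drops to a single bond, and C9-C6 rises to a triple bond.

What does the starting structure hold? The reactant `FC(F)(F)[C:9]1=[C:6](C(F)(F)F)[C@:7]2(c3ccncc3)[CH:4]=[CH:3][C@H:1]1O2` is a bicycle with an oxygen bridge between C7 and C1. The six-membered carbon ring runs C1, C3, C4, C7, C6, C9, and the oxygen spans it, so two five-membered rings share that bridge. C6 and C9 each bear a trifluoromethyl group and are joined by a double bond. C3 and C4 each bear one hydrogen and are joined by the other double bond. C7 bears the pyridine ring, attached through the carbon opposite the ring nitrogen, and C1 bears a hydrogen.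

What leaves, and what stays? When C7-C6 and C1-C9 break, C6 and C9 leave with their trifluoromethyl groups as the alkyne `FC(F)(F)C#CC(F)(F)F`. What stays is the five-membered ring of the oxygen, C1, C3, C4 and C7, and this ring is the furan `[cH:3]1[cH:1]o[c:7](-c2ccncc2)[cH:4]1`. The pyridine ring stays on C7, and the oxygen keeps its bonds to C7 and to C1. The double bonds of the furan stand at C7-C4 and C3-C1, and C4-C3 between them is single. Read backwards, the step is the addition of the alkyne across the two furan carbons next to the oxygen, C1 and C7.

How high is the barrier to this cleavage?

Energies are electronic, at B3LYP-D3(BJ)/def2-SVP; the barrier is counted from the minimum at the reactant end of the path; each number in a solvent rests on single points at the gas-phase geometries and is set against the gas phase; 0.5 kcal/mol or less counts as about the same. The calculation gives a barrier of 28.8 kcal/mol in the gas phase. The conductor-like model raises the barrier by 0.1 kcal/mol in acetonitrile and raises it by 0.1 kcal/mol in toluene: both count as about the same as in the gas phase. SMD raises the barrier by 0.4 kcal/mol in acetonitrile and raises it by 0.3 kcal/mol in toluene: both count as about the same as in the gas phase. The conductor-like model and SMD lie within 0.5 kcal/mol of each other in the barrier, for each solvent.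

By charge is meant the IAO charge. The labelled atoms are, as drawn, the ring carbons C1, C3, C4, C6, C7 and C9, and the bonds that change at them are C7-C6 and C1-C9, which break, C7-C4 and C3-C1, which rise to double bonds, C4-C3, which drops to a single bond, and C9-C6, which rises to a triple bond. The labelled atoms bear 0.11 e more charge, whatever its sign, at the transition state than at the reactant end of the path. Of every 100 steps computed alike whose labelled atoms bear over 0.10 e more charge, signs aside, at the transition state, acetonitrile in the conductor-like model lowers the barrier in 62, leaves it about the same in 21 and raises it in 17: this step is one of the 21 with about the same barrier; in SMD acetonitrile leaves this step's barrier about the same. B3LYP-D3(BJ)/def2-SVP puts this step's gas-phase barrier too low: on the same geometries ωB97M-V/def2-TZVP gives 35.9 kcal/mol.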